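How high is the barrier for this boron shift, and what does "the barrier" mean when one saddle point can be quoted with several numbers?

Look first at the drawing: `Cc1ccc([B:1](C)[CH2:5][C:7]#[N:6])cc1>>Cc1ccc([B:1](C)[N:6]=[C:7]=[CH2:5])cc1`. On the left, B1 carries three groups: a methyl group, a methyl-substituted benzene ring and the methylene carbon C5. C5 is bonded to C7, the carbon of the cyano group, and N6 is the nitrogen of that group. On the right, B1 keeps its methyl group and its ring but sits on N6, and N6, C7 and C5 form a chain of two double bonds.

As drawn, from left to right, this step is a 1,3 shift of boron from carbon to nitrogen in alpha-boryl nitriles.

B1-N6 forms and B1-C5 breaks in the same step. C7-N6 drops to a double bond, and C5-C7 rises to a double bond.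

What would one guess from this alone? The forecaster pictured a ring through B1, C5, C7 and N6, with the empty boron orbital reaching toward the nitrogen lone pair. It reasoned that this lone pair would point away from C5, so that the chain would have to bend strongly. It thought the bending would cost energy, but it thought the electrophilic boron would ease that cost by bonding to nitrogen early.

For the overall balance, two effects should compete. The forecaster argued that turning the nitrile into the cumulene would cost energy. It reasoned that the stronger B1-N6 bond and nitrogen donation into boron would pay that cost back. It concluded that the two would nearly cancel and that the boron-nitrogen isomer would be favoured.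

Now to your numbers. Before any of them we fix the setting, unless another is named: electronic energy, ωB97M-V/def2-TZVP//B3LYP-D3(BJ)/def2-SVP, the gas phase, with a barrier measured from the reactant at its lowest located minimum. On that footing the calculation arrives at a barrier that comes to 27.8 kcal/mol in electronic energy above the reactant at its lowest located minimum at ωB97M-V/def2-TZVP//B3LYP-D3(BJ)/def2-SVP in the gas phase. The blind forecast of 27.0 kcal/mol for the barrier in electronic energy above the reactant at its lowest located minimum at ωB97M-V/def2-TZVP//B3LYP-D3(BJ)/def2-SVP in the gas phase came out 0.8 kcal/mol too low, which counts as a hit.

Next, ask where the count starts. The path has a starting point of its own, and from there the saddle point stands at a barrier that comes to 27.8 kcal/mol in electronic energy above the minimum at the reactant end of the path at ωB97M-V/def2-TZVP//B3LYP-D3(BJ)/def2-SVP in the gas phase.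

Now keep the geometries and change the level. On the geometries optimised at B3LYP-D3(BJ)/def2-SVP, the saddle point's and those of the minima on both sides, the barrier in electronic energy above the reactant at its lowest located minimum in the gas phase comes to 28.5 kcal/mol at B3LYP-D3(BJ)/def2-SVP, 26.3 kcal/mol at M06-2X/def2-TZVP, 29.5 kcal/mol at ωB97X-D/def2-TZVP and 27.8 kcal/mol at ωB97M-V/def2-TZVP. Take the comparisons with the level that made the geometries in turn: going from B3LYP-D3(BJ)/def2-SVP to M06-2X/def2-TZVP//B3LYP-D3(BJ)/def2-SVP, in electronic energy in the gas phase, lowers the barrier, counted from the reactant at its lowest located minimum, by 2.2 kcal/mol. In the second comparison, going from B3LYP-D3(BJ)/def2-SVP to ωB97X-D/def2-TZVP//B3LYP-D3(BJ)/def2-SVP, in electronic energy in the gas phase, moves the barrier, counted from the reactant at its lowest located minimum, by 1.0 kcal/mol: the two values count as about the same.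

That leaves where the step leads, which is the boron-nitrogen isomer `C=C=NB(C)c1ccc(C)cc1`. The path ends with a 0.0 kcal/mol reaction energy in electronic energy between the minima at the two ends of the path at ωB97M-V/def2-TZVP//B3LYP-D3(BJ)/def2-SVP in the gas phase. The geometry level shows a -6.9 kcal/mol reaction energy in electronic energy between the minima at the two ends of the path at B3LYP-D3(BJ)/def2-SVP in the gas phase. The comparison of reactant and product yields a 0.1 kcal/mol reaction energy in electronic energy between the reactant and the product, each at its lowest located minimum at ωB97M-V/def2-TZVP//B3LYP-D3(BJ)/def2-SVP in the gas phase. The blind forecast of -4.0 kcal/mol for the reaction energy in electronic energy between the reactant and the product, each at its lowest located minimum at ωB97M-V/def2-TZVP//B3LYP-D3(BJ)/def2-SVP in the gas phase came out 4.1 kcal/mol too low.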